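One bond has to be made and two broken in `CO[C:3]1=[C:5](C)[CH2:9]C[CH2:7]1>>CO[C:3]1=[CH:7]C[CH:9]=[C:5]1C.[H][H]`: H9-H7 forms, H9-C9 breaks and C7-H7 breaks. The ring has five carbons, and all of them stay in it. The methoxy group stands on C3 and the methyl group on C5, and both ride along unchanged. The framework has to be redrawn as well: C3-C7 rises to a double bond, C9-C5 rises to a double bond, and C5-C3 drops to a single bond. So a ring with one double bond turns into a ring with two, and one molecule turns into two.

The step drawn here, read from left to right, is a loss of dihydrogen from a five-membered ring (a 1,4-elimination across the ring).

What does it take to pull one hydrogen off C7 and one off C9 and pair them? How high is the climb, and from which structure is it counted? Does the figure depend on the method used for the energy, and does a surrounding medium change it?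

One thing to fix ahead of any figure is the setting, unless another is named: electronic energy, ωB97M-V/def2-TZVP//B3LYP-D3(BJ)/def2-SVP, the gas phase, with a barrier measured from the reactant at its lowest located minimum. For this step the calculation finds a barrier of 63.7 kcal/mol above the reactant at its lowest located minimum, in electronic energy at ωB97M-V/def2-TZVP//B3LYP-D3(BJ)/def2-SVP in the gas phase.

Every barrier needs a zero. This step starts from one molecule, so the count begins at that reactant. The path has a starting structure of its own, and that count comes out as a barrier of 63.7 kcal/mol above the minimum at the reactant end of the path, in electronic energy at ωB97M-V/def2-TZVP//B3LYP-D3(BJ)/def2-SVP in the gas phase.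

Next comes the method used for the energy. The barrier in electronic energy above the reactant at its lowest located minimum in the gas phase, always with the saddle point and the minima on both sides as optimised at B3LYP-D3(BJ)/def2-SVP, comes to 59.8 kcal/mol at B3LYP-D3(BJ)/def2-SVP, 62.7 kcal/mol at B3LYP-D3(BJ)/6-31G(d), 60.3 kcal/mol at B3LYP-D3(BJ)/def2-TZVP, 65.5 kcal/mol at ωB97X-D/6-311+G(d,p) and 63.7 kcal/mol at ωB97M-V/def2-TZVP. How far does each of these sit from the level that produced the geometries? For a start, with B3LYP-D3(BJ)/def2-SVP as the reference, B3LYP-D3(BJ)/6-31G(d)//B3LYP-D3(BJ)/def2-SVP gives a barrier, counted from the reactant at its lowest located minimum, that is 2.9 kcal/mol higher, in electronic energy in the gas phase. Next, with B3LYP-D3(BJ)/def2-SVP as the reference, B3LYP-D3(BJ)/def2-TZVP//B3LYP-D3(BJ)/def2-SVP moves the barrier, counted from the reactant at its lowest located minimum, by no more than 0.5 kcal/mol, in electronic energy in the gas phase: the two values count as about the same. And for the last of the three, with B3LYP-D3(BJ)/def2-SVP as the reference, ωB97X-D/6-311+G(d,p)//B3LYP-D3(BJ)/def2-SVP gives a barrier, counted from the reactant at its lowest located minimum, that is 5.7 kcal/mol higher, in electronic energy in the gas phase.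

The remaining question is what a continuum around the molecule does to the climb, tried for two solvents with two models each. For the first solvent, going from the gas phase to a conductor-like polarizable continuum model of acetonitrile at B3LYP-D3(BJ)/def2-SVP, in electronic energy, moves the barrier, counted from the reactant at its lowest located minimum, by 0.6 kcal/mol: the two values count as about the same. With its second model, going from the gas phase to the SMD (solvation model based on density) continuum model of acetonitrile at B3LYP-D3(BJ)/def2-SVP, in electronic energy, moves the barrier, counted from the reactant at its lowest located minimum, by 0.5 kcal/mol: the two values count as about the same. Turning to the other solvent, going from the gas phase to a conductor-like polarizable continuum model of toluene at B3LYP-D3(BJ)/def2-SVP, in electronic energy, moves the barrier, counted from the reactant at its lowest located minimum, by 0.3 kcal/mol: the two values count as about the same. With its second model, going from the gas phase to the SMD (solvation model based on density) continuum model of toluene at B3LYP-D3(BJ)/def2-SVP, in electronic energy, moves the barrier, counted from the reactant at its lowest located minimum, by 0.0 kcal/mol: the two values count as about the same.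

That leaves where the step leads, which is to `COC1=CCC=C1C` and `[H][H]`. The step carries a reaction energy that comes to 27.8 kcal/mol between the minima at the two ends of the path, in electronic energy at B3LYP-D3(BJ)/def2-SVP in the gas phase. The path shows a reaction energy that comes to 27.7 kcal/mol between the minima at the two ends of the path, in electronic energy at ωB97M-V/def2-TZVP//B3LYP-D3(BJ)/def2-SVP in the gas phase.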